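The question is which bonds change in the step `C[C:7]1=[C:1](OC(F)(F)F)[CH2:8][N:9]=[N:4][CH2:5]1>>C[C:7]([C:1](OC(F)(F)F)=[CH2:8])=[CH2:5].[N:9]#[N:4]`, read from left to right, and what its two sides say of its reaction energy. C8 and C5, the two carbons bonded to the nitrogens, are methylene carbons; C1, next to C8, bears the trifluoromethoxy group, and C7, next to C5, bears a methyl group. The step drawn here, read from left to right, is a retro-Diels-Alder loss of dinitrogen from a 3,6-dihydropyridazine to a diene. The reactant `C[C:7]1=[C:1](OC(F)(F)F)[CH2:8][N:9]=[N:4][CH2:5]1` is a six-membered ring of four carbon atoms and two nitrogen atoms, with a double bond between N4 and N9 and another between C1 and C7. The product side holds two molecules. The diene `[CH2:5]=[C:7](C)[C:1](=[CH2:8])OC(F)(F)F` is an open chain running C5, C7, C1, C8, with a methylene carbon at each end. The other product, `[N:9]#[N:4]`, is dinitrogen, with N9 and N4 joined by a triple bond. Two bonds break, C8-N9 and C5-N4, each between a methylene carbon and a nitrogen, and the ring opens at both. No pair of atoms that stands apart in the reactant is bonded on the product side. C8-C1 rises to a double bond, and so does C7-C5. C1-C7 drops to a single bond. N4-N9 rises to a triple bond. The geometries, the harmonic frequencies and the energies all come from one level, B3LYP-D3(BJ)/def2-SVP in the gas phase; both reaction energies are differences between the separate, relaxed molecules of the two sides, product side less reactant side; throughout this class one molecule becomes two; 298.15 K, every species an ideal gas at 1 atm. For this step the calculation gives a reaction energy of -30.9 kcal/mol in electronic energy and of -45.1 kcal/mol in free energy: its correction is -14.2 kcal/mol. -11.8 kcal/mol is the entropy term by itself: splitting one molecule into two trades vibration for translation and rotation; the remaining -2.4 kcal/mol of the correction comes from zero-point energy and thermal enthalpy. Over 8,144 computed steps of every class in which one molecule becomes two (up to 24 non-hydrogen atoms), -15.1 kcal/mol is the median correction, and from -17.1 kcal/mol to -13.3 kcal/mol lie four in five; without a class to go by, the estimate is the electronic reaction energy less 15.1 kcal/mol, give or take 2.0 kcal/mol. That margin comes from the steps counted, most of which lose a small molecule, and does not hold for every class: many steps that split a molecule take off about 18 kcal/mol. Within the class, over 345 counted steps, the correction has its median at -14.8 kcal/mol; -15.4 kcal/mol to -14.1 kcal/mol holds four of five; this step lies inside that range. The class's rule gives a further step's reaction energy in free energy as its electronic reaction energy less 14.8 kcal/mol, give or take 0.7 kcal/mol, as far as that range reaches from the median; such a margin covers the correction alone and says nothing of how accurate either reaction energy is. For this step the coarser estimate is -46.0 kcal/mol, the computed value -45.1 kcal/mol: 0.9 kcal/mol away, inside the coarser rule's margin of 2.0 kcal/mol. The class's rule yields -30.9 kcal/mol less 14.8 kcal/mol, that is -45.7 kcal/mol, and leaves 0.6 kcal/mol to the computed -45.1 kcal/mol: inside the class's margin of 0.7 kcal/mol; the nearer estimate is the class's. This step's electronic reaction energy is better taken from ωB97M-V/def2-TZVP, which on the same geometries gives -36.4 kcal/mol.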